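In `[N-:5]=[N+:8]=[O:3].C[Si](C)(C)CC[C:1]#[CH:2]>>C[Si](C)(C)CC[c:1]1[n:5][n:8][o:3][cH:2]1`, the bonds to be made are O3-C2 and N5-C1, and the drawing shows none to be broken. The step drawn here, read from left to right, is a 1,3-dipolar cycloaddition of nitrous oxide to an alkyne.

What are the two molecules? Nitrous oxide, `[N-:5]=[N+:8]=[O:3]`, is a chain of three atoms, N5, N8 and O3, joined by two double bonds, with the negative formal charge on the terminal N5 and the positive one on the central N8. The alkyne `[CH:2]#[C:1]CC[Si](C)(C)C` is terminal: C2 carries a hydrogen, and C1 carries a chain of two methylene groups that ends in a trimethylsilyl group.

Which end of the chain meets which carbon? O3 bonds to the hydrogen-bearing C2, and N5 bonds to C1, the carbon that carries the chain.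

What does the product look like? `C[Si](C)(C)CC[c:1]1[cH:2][o:3][n:8][n:5]1` is a ring of five atoms, in the order C1, N5, N8, O3, C2, and it carries no formal charge. C2-C1, triple in the alkyne, stands there as a ring bond, and so do O3-N8 and N8-N5, each double in nitrous oxide.

Barriers are heights above the separated molecules; every structure stays as optimised in the gas phase; a solvent model changes the energy alone; all barriers rest on electronic energies from B3LYP-D3(BJ)/def2-SVP. In a conductor-like polarizable continuum model of acetonitrile this step's barrier is 25.0 kcal/mol; in the SMD (solvation model based on density) continuum model of acetonitrile it is 24.0 kcal/mol; that makes a shift of -1.0 kcal/mol. Taking the 99 counted steps of the class together, eight of ten shifts lie from -1.2 kcal/mol to -0.7 kcal/mol, around a median of -1.1 kcal/mol; this step is one of the counted; it lies within that span. For a further step that belongs to this class, its barrier in the conductor-like model of acetonitrile less 1.1 kcal/mol stands for the one in the SMD model of acetonitrile, plus or minus 0.4 kcal/mol (so far does the span reach from its median); the margin speaks of the shift alone and leaves open whether either model is right. This step's barrier by the rule is 25.0 kcal/mol less 1.1 kcal/mol, which is 23.9 kcal/mol, and the calculation in the SMD model of acetonitrile has 24.0 kcal/mol, and that leaves 0.1 kcal/mol, inside the margin; the barrier in the conductor-like model of acetonitrile, left as it is, lies 1.0 kcal/mol from the value computed in the SMD model of acetonitrile.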